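On the left of `COc1ccc(/[CH:8]=[N+:9](/C)[O-:4])cc1.FC(F)(F)[C:6]#[CH:7]>>COc1ccc([C@H:8]2[N:9](C)[O:4][CH:7]=[C:6]2C(F)(F)F)cc1`, C8 carries one hydrogen and a benzene ring with a methoxy group para to the point of attachment, and N9, doubly bonded to C8, carries a methyl group and O4; on the alkyne, C6 carries the trifluoromethyl group and C7 one hydrogen. The step drawn here, read from left to right, is a 1,3-dipolar cycloaddition of a nitrone to an alkyne. The nitrone `COc1ccc(/[CH:8]=[N+:9](/C)[O-:4])cc1` is a neutral molecule with formal charges, positive on N9 and negative on O4. The alkyne `[CH:7]#[C:6]C(F)(F)F` is terminal, with C6 and C7 joined by a triple bond. The product `COc1ccc([C@@H:8]2[C:6](C(F)(F)F)=[CH:7][O:4][N:9]2C)cc1` holds a five-membered ring of one oxygen, one nitrogen and three carbons. Two bonds are new on this side: C8-C6 forms between the former nitrone carbon and the alkyne carbon bearing the trifluoromethyl group, and O4-C7 forms between the nitrone oxygen and the alkyne carbon bearing hydrogen. No bond of the reactants is lost outright. C8-N9 drops to a single bond, and C6-C7 drops to a double bond, the one double bond of the ring. The formal charges on N9 and O4 are gone, and N9 has three single bonds, to C8, O4 and the methyl group. C8 has four different neighbours, namely hydrogen, the methoxy-substituted benzene ring, N9 and C6, and the product is drawn with one configuration at this centre. Each reaction energy is taken between the separate, relaxed molecules of the two sides; the geometries come from B3LYP-D3(BJ)/def2-SVP and stay the same at both levels; all energies are electronic energies in the gas phase. At B3LYP/def2-SVP this step's reaction energy is -45.0 kcal/mol; at B3LYP-D3(BJ)/def2-SVP it is -52.5 kcal/mol: a shift of -7.5 kcal/mol. Over 416 counted steps of this class, the median shift is -6.9 kcal/mol and eight of ten fall between -8.7 kcal/mol and -5.4 kcal/mol; among those counted, this step lies inside that span. With a further step of this class in hand, the class's rule gives that step's reaction energy at B3LYP-D3(BJ)/def2-SVP as the one at B3LYP/def2-SVP less 6.9 kcal/mol, usually to within 1.8 kcal/mol, as far as that span reaches from the median; the margin tells how well the one level can stand in for the other in this class, not how accurate either is. This step by the rule: -45.0 kcal/mol less 6.9 kcal/mol comes to -51.9 kcal/mol; the value computed at B3LYP-D3(BJ)/def2-SVP is -52.5 kcal/mol; the difference, 0.6 kcal/mol, is inside the margin.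

How often such an estimate holds was counted on some computed cases of the class; for further cases it may hold less often.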